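`Fc1cc(F)cc([C:2]2=[C:7](Cl)[C@@H:3]3CC[C@H:6]2[C:5]3=[O:9])c1`

Start with C3-C5 and C6-C5, the two bonds that hold the ketone carbon C5 in the starting material, and read them off the drawing: `Fc1cc(F)cc([C:2]2=[C:7](Cl)[C@@H:3]3CC[C@H:6]2[C:5]3=[O:9])c1>>[O+:9]#[C-:5].Fc1cc(F)cc([C:2]2=[CH:6]CC[CH:3]=[C:7]2Cl)c1`. C5 carries O9 as a ketone and sits between C3 and C6, which each bear one hydrogen. Two routes besides the one through C5 connect C3 and C6. One is a chain of two methylene groups. The other runs through the carbon-carbon double bond between C7 and C2, with C7 bonded to C3 and C2 bonded to C6. C7 carries a chlorine. C2 carries a difluorophenyl ring, whose two fluorines are both meta to the ring carbon bonded to C2. Both bonds to C5 break, and C5 leaves with O9 as carbon monoxide, where C5-O9 is drawn as a triple bond. The other product is a diene in a six-membered ring. C3-C7 rises to a double bond, C2-C6 rises to a double bond, and C7-C2 drops to a single bond. C3 and C6 each now bear one hydrogen and a double bond.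

A card (the numbers of one class's reactions, counted together) of this reaction's class rests on 33 reactions that we have computed ourselves; each is, as drawn, a cheletropic loss of carbon monoxide from a cyclic ketone to a diene; they all start from a 7-norbornenone with groups on both carbons of the double bond; they have 15 to 19 non-hydrogen atoms in all. At ωB97M-V/def2-TZVP//B3LYP-D3(BJ)/def2-SVP in the gas phase, all energies are electronic; a barrier counts from the minimum at the reactant end of the path. With 38.1 kcal/mol as their median, eight of ten of the card's barriers fall between 35.6 kcal/mol and 39.3 kcal/mol. With each member left out in turn, the median of the others misses its barrier by 1.2 kcal/mol on the mean and comes within two kcal/mol for 82% of them. Estimated from the other members alone, this reaction's barrier is 38.1 kcal/mol. This reaction's own calculation finds a barrier of 38.6 kcal/mol. This barrier lies inside the span in which eight of ten of the card's barriers lie. Estimate and calculation lie 0.5 kcal/mol apart, the estimate too low; on the mean the card errs by 1.2 kcal/mol, so this miss is the smaller. Of the two breaking bonds the card counts, in each reaction, the shorter and the longer; at the saddle point, in eight of ten of the card's reactions the shorter breaking bond (C6-C5 here) measures between 1.96 Å and 2.10 Å; the card's estimate is 2.05 Å, the calculated length 2.05 Å; in eight of ten of the card's reactions the longer breaking bond (C3-C5 here) measures between 2.11 Å and 2.27 Å; the card's estimate is 2.15 Å, the calculated length 2.16 Å.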